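`N1C(Cl)=C(N2[C@@H]1SC=C2)S(=O)(c1cn(c2c1ccc[n:8]2)[C@H]1CCCN(C1)CC)=O.c1cc(ccc1[CH2:5][Br:4])F`

The bonds at stake are N8-C5 and C5-Br4, in `N1C(Cl)=C(N2[C@@H]1SC=C2)S(=O)(c1cn(c2c1ccc[n:8]2)[C@H]1CCCN(C1)CC)=O.c1cc(ccc1[CH2:5][Br:4])F>>c1(S(C2N3[C@@H](NC=2Cl)SC=C3)(=O)=O)c2ccc[n+:8](c2n(c1)[C@@H]1CN(CCC1)CC)[CH2:5]c1ccc(F)cc1.[Br-:4]`. N8-C5 is the new bond, and it joins the ring nitrogen of the substrate to the methylene carbon of the fluorobenzyl bromide. C5-Br4 breaks, and Br4 appears as the bromide anion. In the product N8 bears a positive charge, and C5 stands between N8 and the fluorophenyl ring. The change drawn is a substitution of halide by a pyridine-type ring nitrogen.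

How high is the barrier of this step? One saddle point can carry several barrier numbers, all of them correct. Two further questions stand beside the first: in which kind of energy is the barrier quoted, and from where is it counted?

Throughout, the measure is gas-phase electronic energy, from the separated molecules, if nothing else is said. The origin of the energies and coordinates is a neural network potential named OrbMol v2. The saddle point of this step carries a barrier of 24.4 kcal/mol above the isolated molecules, in electronic energy. The barrier rests on one starting conformer.

What does a change in the kind of energy do to this barrier? The barrier from the separated molecules goes up by 15.3 kcal/mol when free energy (Grimme's treatment of low modes, at 298 K and 1 atm) is used instead of electronic energy. Low modes after Grimme means that each vibration's entropy is placed between that of a harmonic oscillator and that of a free rotor, closer to the rotor the softer the vibration, while zero-point energy and enthalpy stay harmonic. On this scale the step has a barrier of 39.7 kcal/mol above the separated molecules, in free energy.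

Which other zero is there for two partners? Beside the isolated molecules stands the unit that the two partners form. The step then has a barrier of 31.3 kcal/mol above the complex of the two partners, in electronic energy. Counting from the complex of the two partners instead of the isolated molecules adds 6.9 kcal/mol to the electronic barrier. On the free-energy side stands a barrier of 32.7 kcal/mol above the complex of both partners, in free energy. The potential imitates ωB97M-V/def2-TZVPD.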